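`CC[C@@H:3](CC(=O)OC)[C:1](=O)[CH:4]=[N+:5]=[N-:6]>>CC[C@@H:3](CC(=O)OC)[CH:4]=[C:1]=O.[N:5]#[N:6]`

`CC[C@H:3](C(C)C)[C:1](=O)[CH:4]=[N+:5]=[N-:6]>>CC[C@H:3](C(C)C)[CH:4]=[C:1]=O.[N:5]#[N:6]`

The pair shown is made of two reactions of a single class: each time, from left to right as drawn, a Wolff rearrangement.

In both reactions the left-hand side is a single diazo ketone and the right-hand side a ketene beside dinitrogen, and the labels C1, C3, C4, N5 and N6 mark the same positions in each. On the left, C1 is a carbonyl carbon bonded to C3 and to C4, C3 bears an ethyl group, and C4 bears one hydrogen and the chain N5-N6. On the right, C4 is bonded to C3 and to C1, C1 has its oxygen and no other neighbour, and N5 and N6 form a molecule of their own. The new bond is C3-C4; C3-C1 and C4-N5 are lost. C1-C4 rises to a double bond, and N5-N6 rises to a triple bond. The changed group sits on C3, an atom whose bonds change, on both sides of each reaction. In the (methoxycarbonyl)methyl member it is a methylene carbon bonded to C3 and carrying the ester group, one bond beyond it. In the isopropyl member it is a branched carbon bonded to C3 and carrying two methyl groups.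

Two reaction energies within 1.0 kcal/mol of each other are too close to call; otherwise the more negative one is named as the lower; the four reaction energies are computed at B3LYP-D3(BJ)/def2-SVP for the gas phase; the four numbers rest on the structures optimised at B3LYP-D3(BJ)/def2-SVP, on which the harmonic frequencies are computed at the same level; for both members the reaction energy is taken between the separate, relaxed molecules of the two sides, right-hand side less left-hand side; the conditions behind a free energy are an ideal gas at 1 atm for each molecule, and 298.15 K; both reactions split one molecule into two; the entropy gained with the new free motion enters only the free energy, with a minus sign.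

In electronic energy, -20.9 kcal/mol is computed as the reaction energy of the (methoxycarbonyl)methyl member, -21.9 kcal/mol as that of the isopropyl member; neither is named as the lower, since 1.0 kcal/mol is too close to call.

Taken in free energy, the reaction energy is -34.1 kcal/mol in the (methoxycarbonyl)methyl member's case and -35.5 kcal/mol in the isopropyl member's, so that the isopropyl member lies 1.4 kcal/mol lower.

On paper, the isopropyl member's reaction forwards and the (methoxycarbonyl)methyl member's backwards add up to an exchange, whose energy is the isopropyl member's reaction energy less the (methoxycarbonyl)methyl member's.

From electronic energy to free energy, -13.2 kcal/mol is the shift of the (methoxycarbonyl)methyl member's reaction energy and -13.6 kcal/mol that of the isopropyl member's; that takes the difference from -1.0 kcal/mol to -1.4 kcal/mol: a change of 0.4 kcal/mol.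

From 108 reactions of this class 135 pairs were formed and counted: one reaction energy shifts by 12.5 kcal/mol and a pair's difference by 0.4 kcal/mol (median sizes); in eight pairs out of ten the difference changes by 0.7 kcal/mol at most; a lower member can be named in electronic energy in 63 pairs: in free energy the same member is lower in 48, the other in none, and the call is too close in 15; the pairs counted for the class include this pair.

For a pair of the class that was not counted, estimate the difference in free energy by the one in electronic energy; eight times out of ten the two lie within 0.7 kcal/mol; in 48 of the 63 ranked pairs the lower member stays the same; a difference changes by 0.4 kcal/mol in the median, a reaction energy on its own shifts by 12.5 kcal/mol: at least twice as much; the accuracy of the harmonic treatment is not what these counts test.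

This pair: a change of 0.4 kcal/mol in the difference, within the 0.7 kcal/mol that covers eight pairs in ten; and a ranking is possible in free energy (the isopropyl member lower) but not in electronic energy.

How often such an estimate holds was counted on some computed cases of the class; for further cases it may hold less often.

With the geometries unchanged, a better level, ωB97M-V/def2-TZVP, gives electronic reaction energies of -32.9 kcal/mol for the (methoxycarbonyl)methyl member and -34.7 kcal/mol for the isopropyl member.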